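The bonds you have to make in `O=c1o[cH:6][cH:4][cH:2][cH:1]1.c1ccc([C:9]#[CH:7])nc1>>O=C1O[C@@H:6]2[CH:4]=[CH:2][C@H:1]1[C:9](c1ccccn1)=[CH:7]2` are C1-C9 and C6-C7, and the drawing breaks none. As drawn, from left to right, this step is a Diels-Alder reaction of a 2-pyrone with an alkyne. Partner A is `O=c1[cH:1][cH:2][cH:4][cH:6]o1`, which bears C1, C2, C4 and C6, and partner B is `[CH:7]#[C:9]c1ccccn1`, which bears C7 and C9.

Now read the structures with me. Partner A is a six-membered ring with one ring oxygen and a carbonyl group. Where do its reacting ends sit? C1 stands next to the carbonyl carbon, and C6 stands next to the ring oxygen. Each of them carries one hydrogen. What about partner B? C9 bears a pyridine ring, joined at the carbon beside the ring nitrogen, and C7 is the terminal carbon with its hydrogen. So the two ends of partner B differ, and so do the two ends of partner A.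

What else has to change? As drawn, C1-C2 and C4-C6 drop to a single bond, C2-C4 rises to a double bond, and the triple bond C9-C7 ends up double.

That leaves you with open questions. Does an intermediate stand between the two new bonds? Which of them comes first? What does the climb cost, and where does the step end?

Go straight to the saddle point, which has 2.51 Å for C1-C9 and 2.00 Å for C6-C7 at the transition state. For comparison, the path ends with C1-C9 at 1.53 Å at the product end of the path and C6-C7 at 1.52 Å.

How far has each new bond come? By bond order is meant the Wiberg bond order in the IAO basis, by charge the IAO charge, at B3LYP-D3(BJ)/def2-SVP. C1-C9 stands at 22% of its change in bond order at the transition state, and C6-C7 stands at 46% of its change in bond order. And the sequence? Along the path C6-C7 changes before C1-C9. Is there a pause between the two? Along the path the bonds change in one stage. Where does this point lie between reactant and product? Here the saddle point is early.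

Which pairing of frontier orbitals lies closer? The gap from the HOMO of partner A to the LUMO of partner B at B3LYP-D3(BJ)/def2-SVP, 5.3 eV, is larger than the gap from the HOMO of partner B to the LUMO of partner A at B3LYP-D3(BJ)/def2-SVP, 5.0 eV.

Now the height of the climb. The setting, unless another is named: electronic energy, B3LYP-D3(BJ)/def2-TZVP//B3LYP-D3(BJ)/def2-SVP, the gas phase; a barrier is measured from the separated molecules. The calculation arrives at a 19.6 kcal/mol barrier above the separated molecules, in electronic energy at B3LYP-D3(BJ)/def2-TZVP//B3LYP-D3(BJ)/def2-SVP in the gas phase.

What does it cost to bend each partner into shape? The 21.0 kcal/mol of electronic energy to distort partner A, the 12.3 kcal/mol of electronic energy to distort partner B and the electronic interaction energy of -16.8 kcal/mol between them add up to the barrier of 16.5 kcal/mol in electronic energy above the separated molecules at B3LYP-D3(BJ)/def2-SVP in the gas phase.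

And where does the step end? The path finishes with a reaction energy of -33.3 kcal/mol between the separate, relaxed molecules of the two sides, in electronic energy at B3LYP-D3(BJ)/def2-TZVP//B3LYP-D3(BJ)/def2-SVP in the gas phase. On the same geometries the more reliable ωB97M-V/def2-TZVP gives this step a barrier of 21.5 kcal/mol and a reaction energy of -41.9 kcal/mol.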